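`C=CC[N+:9](=[CH2:1])[O-:4].CCO[C:7]#[CH:2]`

Two bonds have to be made in this step: C1-C2 forms between the methylene carbon of `C=CC[N+:9](=[CH2:1])[O-:4]` and the terminal carbon of `CCO[C:7]#[CH:2]`, and O4-C7 forms between the oxide oxygen and the alkyne carbon that bears the ethoxy group. No bond of the drawn structures is broken outright. C1-N9 drops to a single bond, and the triple bond of the alkyne is drawn as a double bond in the product `C=CC[N:9]1[CH2:1][CH:2]=[C:7](OCC)[O:4]1`. The reacting atoms C1, C2, C7, O4 and N9 form a ring of five atoms at the transition state, and the allyl group on N9 stays outside it.

The structures tell which bonds change; they do not tell what the change costs. How high does the saddle point lie? And how far does that figure depend on the method that evaluates one and the same geometry?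

A convention is needed before any figure is quoted: energies are given in electronic energy at ωB97M-V/def2-TZVP//B3LYP-D3(BJ)/def2-SVP in the gas phase, unless something else is named, and a barrier is counted from the separated molecules. For this cycloaddition the calculation gives a 9.9 kcal/mol barrier in electronic energy above the separated molecules at ωB97M-V/def2-TZVP//B3LYP-D3(BJ)/def2-SVP in the gas phase.

That figure is one of several for the same stationary points. Side by side, with the saddle point and the minima on both sides kept as optimised at B3LYP-D3(BJ)/def2-SVP, the barrier in electronic energy above the separated molecules in the gas phase comes to 4.3 kcal/mol at B3LYP-D3(BJ)/def2-SVP, 10.1 kcal/mol at B3LYP/6-31G(d), 6.3 kcal/mol at M06-2X/6-31G(d), 10.8 kcal/mol at M06-2X/def2-TZVP and 9.9 kcal/mol at ωB97M-V/def2-TZVP.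

The shifts can also be stated singly, each against the method that produced the geometries. For the first alternative, set against B3LYP-D3(BJ)/def2-SVP, B3LYP/6-31G(d)//B3LYP-D3(BJ)/def2-SVP raises the barrier, counted from the separated molecules, by 5.8 kcal/mol, both in electronic energy in the gas phase. With the other functional in the same basis, set against B3LYP-D3(BJ)/def2-SVP, M06-2X/6-31G(d)//B3LYP-D3(BJ)/def2-SVP raises the barrier, counted from the separated molecules, by 2.0 kcal/mol, both in electronic energy in the gas phase. For that functional in its other basis, set against B3LYP-D3(BJ)/def2-SVP, M06-2X/def2-TZVP//B3LYP-D3(BJ)/def2-SVP raises the barrier, counted from the separated molecules, by 6.5 kcal/mol, both in electronic energy in the gas phase.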